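In `C[C:5](=[O:2])[SiH2:1]C1CCC1>>C[C:5][O:2][SiH2:1]C1CCC1`, the bond to be made is Si1-O2 and the bond to be broken is Si1-C5.

The step drawn here, read from left to right, is a 1,2-shift of silicon from carbon to oxygen in an acylsilane.

What stands at the reacting atoms in the reactant? C5 carries a methyl group, a double bond to O2, and Si1. Si1 carries two hydrogens and a cyclobutyl group.

What is the product? It is a siloxycarbene: O2 links Si1 to C5, and C5 has a methyl group, O2 and no hydrogen. C5-O2 drops to a single bond.

How do the bond counts compare? Counting a double bond as two, C5 has four bonds in the reactant and two in the product, while O2 has two on both sides. Neither structure carries a formal charge.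

Nothing was optimised in a solvent model: the gas-phase geometries are kept, and the energy in such a model is computed on them as they are; each barrier stands above the reactant at its lowest located minimum; one level serves throughout, B3LYP-D3(BJ)/def2-SVP, and the energies are electronic. In the gas phase this step's barrier is 36.5 kcal/mol; in a conductor-like polarizable continuum model of toluene it is 36.7 kcal/mol, and the shift is +0.2 kcal/mol.

In the class as counted, 105 steps, a median shift of +0.5 kcal/mol is found, and a span of +0.1 kcal/mol to +0.9 kcal/mol for eight of ten; this step belongs to those counted and lies within that span.

Should a further step of the class come up, its barrier in the gas phase plus 0.5 kcal/mol stands for the one in the conductor-like model of toluene; the margin on that is 0.4 kcal/mol, the farthest that the span runs from its median; the margin tells how well the one medium's barrier can stand in for the other's, nothing on the continuum model's accuracy; with 0.4 kcal/mol of margin on 0.5 kcal/mol, eight cases of ten share the sign of the shift, while its size runs from +0.1 kcal/mol to +0.9 kcal/mol: which way is settled, how far is not.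

Taking this step as the case, 36.5 kcal/mol plus 0.5 kcal/mol is 37.0 kcal/mol, and the calculation in the conductor-like model of toluene has 36.7 kcal/mol, so that 0.3 kcal/mol lies between the two, inside the margin; had nothing been added, only 0.2 kcal/mol would lie between the two: this step is served better without the rule. This step's gas-phase barrier is better taken from ωB97M-V/def2-TZVP, which on the same geometries gives 29.3 kcal/mol.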